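I begin with the frontier orbitals, and for that I write the step down: `c1ccc([C:4]#[N+:5][CH2-:9])cc1.C[N:8]=[CH2:2]>>C[N:8]1[CH2:9][N:5]=[C:4](c2ccccc2)[CH2:2]1`. As drawn, from left to right, this step is a 1,3-dipolar cycloaddition of a nitrile ylide to an imine. Partner A is `[CH2-:9][N+:5]#[C:4]c1ccccc1`, which bears C4, N5 and C9, and partner B is `[CH2:2]=[N:8]C`, which bears C2 and N8. I fix the convention before any energy: energies are given in electronic energy with zero-point energy at ωB97M-V/def2-TZVP//B3LYP-D3(BJ)/def2-SVP in the gas phase, unless something else is named, and a barrier is counted from the complex of the two partners. Partner A has the HOMO of partner A at -5.4 eV at B3LYP-D3(BJ)/def2-SVP and the LUMO of partner A at -1.6 eV at B3LYP-D3(BJ)/def2-SVP. Partner B has the HOMO of partner B at -6.9 eV at B3LYP-D3(BJ)/def2-SVP and the LUMO of partner B at -0.3 eV at B3LYP-D3(BJ)/def2-SVP. Which pairing of filled and empty orbital lies closer? The gap from the HOMO of partner A to the LUMO of partner B at B3LYP-D3(BJ)/def2-SVP, 5.2 eV, and the gap from the HOMO of partner B to the LUMO of partner A at B3LYP-D3(BJ)/def2-SVP, 5.3 eV, are about the same. Now the open question: which partner gives electrons? I need the charges for that. The charges are IAO charges and the bond orders are of Wiberg's kind, in the IAO basis, at B3LYP-D3(BJ)/def2-SVP. Partner A has given up 0.14 e of charge at the transition state, and partner B has taken up 0.14 e of charge at the transition state.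

Now the bonds. I read them off the drawing. Two bonds must form: C4-C2 and C9-N8. The product is a five-membered ring. C2-N8 drops to a single bond, and C4-N5 drops from a triple to a double bond. The phenyl ring stays on C4, and the methyl group stays on N8. I carry these questions to the transition state. How long are the new bonds there? Do they form in one go, or does one wait for the other?

The optimised structure has 2.32 Å for C4-C2 and 2.38 Å for C9-N8 at the transition state. The product end has a C4-C2 distance of 1.52 Å at the product end of the path and a C9-N8 distance of 1.46 Å. How far has bonding come? I take the bond orders, and the calculation finds a C4-C2 bond order of 0.29 at the transition state and a C9-N8 bond order of 0.23. And the drawn double bond C2-N8, with its neighbour C9-N5? The same structure carries a C2-N8 bond order of 1.70 and a C9-N5 bond order of 1.52. The two forming bonds have made 26% of their change in bond order on average. Where on the path does that put me? This is an early transition state. Do the two new bonds move as a pair? Along the path the bonds change in one stage. Along the path C4-C2 and C9-N8 change together.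

What does it cost to bend each partner into shape? The electronic distortion energy of partner A at B3LYP-D3(BJ)/def2-SVP in the gas phase, 11.3 kcal/mol, is larger than that of partner B, 4.7 kcal/mol. What do the bent partners gain from each other? The calculation gives an electronic interaction energy of -13.5 kcal/mol between the two distorted partners at the transition state at B3LYP-D3(BJ)/def2-SVP in the gas phase.

Now the height. How high is the barrier? I commit to the computed value: a barrier in electronic energy with zero-point energy above the complex of the two partners at ωB97M-V/def2-TZVP//B3LYP-D3(BJ)/def2-SVP in the gas phase that comes to 10.7 kcal/mol. Where does the step end? The path closes on a reaction energy of -59.7 kcal/mol in electronic energy with zero-point energy between the minima at the two ends of the path at ωB97M-V/def2-TZVP//B3LYP-D3(BJ)/def2-SVP in the gas phase.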